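In the alkyne `CC(C)(C(F)(F)F)[C:8]#[CH:9]`, C8 carries a carbon bearing two methyl groups and a trifluoromethyl group, and C9 is the terminal carbon with its one hydrogen. In the sulfenic acid `C[S:3][OH:2]`, S3 carries a methyl group and O2, and O2 carries H2. The vinyl sulfoxide on the other side is `CC(C)(C(F)(F)F)/[CH:8]=[CH:9]/[S@:3](C)=[O:2]`.

The step drawn here, read from left to right, is a syn addition of a sulfenic acid to an alkyne over five centres, giving the vinyl sulfoxide.

Which bonds are new on the product side? C8-H2 forms on one alkyne carbon, and C9-S3 forms on the other.

Which bond is gone? O2-H2 breaks, and H2 passes from O2 to C8.

What becomes of the link between the two alkyne carbons? C8-C9 drops to a double bond.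

What sits at the reacting atoms in the vinyl sulfoxide? C8 carries the former H2 and the carbon with the two methyl groups and the trifluoromethyl group. C9 carries S3 and its own hydrogen. S3 carries its methyl group, C9 and O2, and the sulfur-oxygen bond, drawn single in the acid, is drawn double here.

How is the product drawn in space? S3 is a stereocentre, and S3 and the carbon on C8 stand trans across the double bond.

The comparison is of electronic energies in the gas phase; by reaction energy is meant the difference between the separate, relaxed molecules of the two sides; only the level of the energy changes: the geometries are those of B3LYP-D3(BJ)/def2-SVP.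

This step's reaction energy is -27.0 kcal/mol at B3LYP-D3(BJ)/def2-SVP and -32.0 kcal/mol at ωB97M-V/def2-TZVP: the reaction energy shifts by -5.0 kcal/mol.

Within the class, over 289 counted steps, the shift has its median at -4.4 kcal/mol; -5.1 kcal/mol to -2.8 kcal/mol holds eight of ten; among those counted, this step lies inside that span.

On a further step of the class, take 4.4 kcal/mol off the value at B3LYP-D3(BJ)/def2-SVP, and the result estimates its reaction energy at ωB97M-V/def2-TZVP; the margin is 1.6 kcal/mol, as far as that span reaches from the median; what the margin covers is the shift's spread among the counted steps, not the error of either level.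

On this step: -27.0 kcal/mol less 4.4 kcal/mol gives -31.4 kcal/mol; at ωB97M-V/def2-TZVP the calculation gives -32.0 kcal/mol, 0.6 kcal/mol away, inside the margin.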